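The methyl member is drawn as `C[C:9]#[N+:7][S-:4].C[C:6](c1cccnc1)=[CH2:3]>>C[C:9]1=[N:7][S:4][C@:6](C)(c2cccnc2)[CH2:3]1`, and the difluoromethyl member as `FC(F)[C:9]#[N+:7][S-:4].C[C:6](c1cccnc1)=[CH2:3]>>C[C@:6]1(c2cccnc2)[S:4][N:7]=[C:9](C(F)F)[CH2:3]1`. One class holds both reactions shown: taken from left to right as drawn, either one is a 1,3-dipolar cycloaddition of a nitrile sulfide to an alkene.

One group separates the two structures: the methyl member carries a methyl group on C9 where the difluoromethyl member carries a difluoromethyl group. On the left-hand side of each reaction stand two molecules. One is a nitrile sulfide, the chain C9, N7, S4, with a triple bond between C9 and N7, a single bond between N7 and S4, a formal positive charge on N7 and a formal negative charge on S4. The other, identical in both members, is an alkene whose terminal methylene carbon C3 is doubly bonded to C6, and C6 bears a methyl group and a pyridine ring. On the right-hand side of each stands one neutral molecule with a ring of five atoms, running C9, N7, S4, C6, C3 and closing back to C9. The right-hand side has two bonds that the left-hand side has not: C9-C3 forms, and S4-C6 forms. The triple bond C9-N7 is a double bond on the right-hand side, C3-C6 drops to a single bond, and the formal charges on N7 and S4 are gone. The changed group sits directly on C9, an atom whose bonds change, on both sides: on the left-hand side it is the substituent at the carbon end of the nitrile sulfide, and on the right-hand side it stands outside the ring, on the ring carbon bonded to N7 and C3.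

One definition serves both members: right-hand side less left-hand side, taken between the separate, relaxed molecules of the two sides; structures are not part of the comparison: reactants and products are the gas-phase ones in both media; only the medium changes; the reaction energies stay electronic and at B3LYP-D3(BJ)/def2-SVP; a difference of 1.0 kcal/mol or less is too close to call; above that, the lower reaction energy is the more negative or less positive one. In the gas phase, -40.8 kcal/mol is computed as the reaction energy of the methyl member, -51.0 kcal/mol as that of the difluoromethyl member; the difference comes to 10.2 kcal/mol, and the lower value belongs to the difluoromethyl member. The methyl member has a reaction energy of -39.1 kcal/mol in a conductor-like polarizable continuum model of toluene, the difluoromethyl member one of -50.5 kcal/mol; the difluoromethyl member's reaction energy is the lower of the two, by 11.4 kcal/mol. On paper, the difluoromethyl member's reaction forwards and the methyl member's backwards add up to an exchange, whose energy is the difluoromethyl member's reaction energy less the methyl member's. On going from the gas phase to the conductor-like model of toluene the reaction energy of the methyl member shifts by +1.7 kcal/mol, the one of the difluoromethyl member by +0.5 kcal/mol: the difference goes from -10.2 kcal/mol to -11.4 kcal/mol, a change of 1.2 kcal/mol. In this class, where 1,131 pairs of 621 reactions are counted, signs aside, the median is 1.4 kcal/mol for a reaction energy's shift and 0.4 kcal/mol for a difference's change, and 0.8 kcal/mol bounds the change in eight pairs out of ten; a lower member can be named in the gas phase in 879 pairs: in the conductor-like model of toluene the same member is lower in 854, the other in 1, and the call is too close in 24; that count includes this pair. On a further pair from this class, take the difference in the conductor-like model of toluene to be its value in the gas phase: within 0.8 kcal/mol of that value eight times out of ten; the lower member stays the lower in 854 of 879 pairs that can be ranked; for a single reaction energy the median shift is 1.4 kcal/mol, two times the difference's 0.4 kcal/mol or more; agreement between the two settings is counted; the accuracy of the continuum model is a separate matter. The rule, applied to this pair, misses by 1.2 kcal/mol, outside the 0.8 kcal/mol allowed; in the gas phase as in the conductor-like model of toluene, the lower reaction energy belongs to the difluoromethyl member.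

How often such an estimate holds was counted on some computed cases of the class; for further cases it may hold less often.

B3LYP-D3(BJ)/def2-SVP puts the gas-phase reaction energies too high: on the same geometries ωB97M-V/def2-TZVP gives -48.0 kcal/mol for the methyl member and -58.1 kcal/mol for the difluoromethyl member.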